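In the reaction `C[C:6](C)=[C:3](C)[CH2:8][C:4](=O)O>>C[C:6]1(C)[C@:3](C)([C:4](=O)O)[CH2:8]1`, a carboxylic acid group, with C4 as its carbon, sits on the methylene carbon C8, and C8 stands next to the alkene carbon C3. C3 bears one methyl group; its double-bond partner C6 bears two methyl groups. Neither alkene carbon carries a hydrogen, and four carbon substituents surround the C3-C6 double bond: three methyl groups and the methylene carbon C8. The step takes this open-chain acid to a cyclic acid of the same formula. By its class are meant the steps of two public data sets, computed anew, that share its pattern of bonds formed, broken and changed in order between the same elements. Two bonds form and one breaks in the step, all between carbon atoms. C8-C6 forms and joins the methylene carbon to the alkene carbon with the two methyl groups. C4-C3 forms and places the carboxyl carbon on the alkene carbon with the single methyl group. C8-C4 breaks, and the carboxyl group parts from the methylene carbon. C3-C6 drops to a single bond. The two oxygen atoms of the carboxyl group stay on C4, the three methyl groups stay on their carbons, and the methylene carbon keeps its two hydrogens. At the saddle point the reacting atoms C3, C4, C6 and C8 form a ring of four atoms. New in the product `C[C:6]1(C)[CH2:8][C@@:3]1(C)[C:4](=O)O` is a three-membered carbon ring of C3, C6 and C8, in which C3 now bears the carboxyl group beside its methyl group. The product is drawn with a defined configuration at C3. Barriers from the minimum at the reactant end of the path, in electronic energy, in the gas phase, on geometries optimised at B3LYP-D3(BJ)/def2-SVP. From M06-2X/def2-TZVP to ωB97M-V/def2-TZVP this step's barrier goes from 83.1 kcal/mol to 83.8 kcal/mol: by +0.7 kcal/mol. In its class, 256 steps computed alike, the same change comes to +0.8 kcal/mol in the median and to between -0.4 kcal/mol and +2.1 kcal/mol in eight of ten: this step lies inside that span. For a next step of this class computed alike: add the class's median to the barrier at M06-2X/def2-TZVP and allow for 1.3 kcal/mol: in eight of ten or more of these steps the sum lay that near the barrier at ωB97M-V/def2-TZVP. For this step too the sum came within the allowance: 83.9 kcal/mol, 0.1 kcal/mol from its barrier at ωB97M-V/def2-TZVP; with nothing added the two barriers lie 0.7 kcal/mol apart; this step is itself among the 256 steps counted.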